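How high is the barrier of the step `COC(=O)C[N+:5](=[CH2:6])[O-:4].CN(C)[CH:8]=[CH2:7]>>COC(=O)C[N:5]1[CH2:6][C@H:8](N(C)C)[CH2:7][O:4]1` at each level of theory on hand, and how far does the number differ from level to level?

Two new bonds have to form, C6-C8 and O4-C7, and no bond is drawn as breaking outright. C6-N5 drops to a single bond, and C8-C7 drops to a single bond. C6 is the methylene carbon on N5, and N5 also bears O4 and the side chain with the ester group. C8 carries the dimethylamino group, and C7 is the methylene end of the alkene. So a ring of N5, C6, C8, C7 and O4 closes in the drawn product, five atoms in all. As drawn, from left to right, this step is a 1,3-dipolar cycloaddition of a nitrone to an alkene.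

The saddle point of this step and the minima on both sides were optimised at B3LYP-D3(BJ)/def2-SVP. At the saddle point the reacting atoms form a ring of five atoms, and its shape is endo. Every other level here is a single point on those optimised structures. How high does the saddle point stand at its own level, what reaction energy goes with it, and what does each single-point level give?

Energies are given in electronic energy at B3LYP-D3(BJ)/def2-SVP in the gas phase and a barrier is counted from the separated molecules, unless something else is named. The calculation finds for the saddle point a 12.9 kcal/mol barrier above the separated molecules, in electronic energy at B3LYP-D3(BJ)/def2-SVP in the gas phase. The step as a whole carries a reaction energy that comes to -26.3 kcal/mol between the separate, relaxed molecules of the two sides, in electronic energy at B3LYP-D3(BJ)/def2-SVP in the gas phase.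

Now the single points, one functional name after another. The series opens with a 19.6 kcal/mol barrier above the separated molecules, in electronic energy at B3LYP/6-31G(d)//B3LYP-D3(BJ)/def2-SVP in the gas phase. Beside it stands a reaction energy that comes to -22.2 kcal/mol between the separate, relaxed molecules of the two sides, in electronic energy at B3LYP/6-31G(d)//B3LYP-D3(BJ)/def2-SVP in the gas phase. Going from B3LYP-D3(BJ)/def2-SVP to B3LYP/6-31G(d)//B3LYP-D3(BJ)/def2-SVP, in electronic energy in the gas phase, raises the barrier, counted from the separated molecules, by 6.7 kcal/mol.

Next comes a pair of levels that share a functional name and differ in basis set. What does each of the two give? One of them yields a 12.9 kcal/mol barrier above the separated molecules, in electronic energy at M06-2X/6-31G(d)//B3LYP-D3(BJ)/def2-SVP in the gas phase. With it goes a reaction energy that comes to -38.6 kcal/mol between the separate, relaxed molecules of the two sides, in electronic energy at M06-2X/6-31G(d)//B3LYP-D3(BJ)/def2-SVP in the gas phase. Going from B3LYP-D3(BJ)/def2-SVP to M06-2X/6-31G(d)//B3LYP-D3(BJ)/def2-SVP, in electronic energy in the gas phase, moves the barrier, counted from the separated molecules, by 0.0 kcal/mol: the two values count as about the same. Its partner in the pair yields a 17.1 kcal/mol barrier above the separated molecules, in electronic energy at M06-2X/6-311+G(d,p)//B3LYP-D3(BJ)/def2-SVP in the gas phase. The step there carries a reaction energy that comes to -31.3 kcal/mol between the separate, relaxed molecules of the two sides, in electronic energy at M06-2X/6-311+G(d,p)//B3LYP-D3(BJ)/def2-SVP in the gas phase. Going from B3LYP-D3(BJ)/def2-SVP to M06-2X/6-311+G(d,p)//B3LYP-D3(BJ)/def2-SVP, in electronic energy in the gas phase, raises the barrier, counted from the separated molecules, by 4.2 kcal/mol.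

Two levels with a triple-zeta basis set of one name remain. What do they give for the same saddle point? The calculation has an 18.0 kcal/mol barrier above the separated molecules, in electronic energy at ωB97M-V/def2-TZVP//B3LYP-D3(BJ)/def2-SVP in the gas phase. Beside that barrier stands a reaction energy that comes to -30.5 kcal/mol between the separate, relaxed molecules of the two sides, in electronic energy at ωB97M-V/def2-TZVP//B3LYP-D3(BJ)/def2-SVP in the gas phase. Going from B3LYP-D3(BJ)/def2-SVP to ωB97M-V/def2-TZVP//B3LYP-D3(BJ)/def2-SVP, in electronic energy in the gas phase, raises the barrier, counted from the separated molecules, by 5.1 kcal/mol. The remaining level yields a 20.2 kcal/mol barrier above the separated molecules, in electronic energy at ωB97X-D/def2-TZVP//B3LYP-D3(BJ)/def2-SVP in the gas phase. With it goes a reaction energy that comes to -26.7 kcal/mol between the separate, relaxed molecules of the two sides, in electronic energy at ωB97X-D/def2-TZVP//B3LYP-D3(BJ)/def2-SVP in the gas phase. Going from B3LYP-D3(BJ)/def2-SVP to ωB97X-D/def2-TZVP//B3LYP-D3(BJ)/def2-SVP, in electronic energy in the gas phase, raises the barrier, counted from the separated molecules, by 7.3 kcal/mol.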